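`C/[C:3]([N:7]=[N+:8]=[N-:2])=[N:1]\c1ccc([N+](=O)[O-])cc1`

C3 bears a methyl group and is doubly bonded to N1, which carries a benzene ring with a nitro group para to it; from the same C3 the azide chain runs through N7 and N8 to the terminal N2: `C/[C:3]([N:7]=[N+:8]=[N-:2])=[N:1]\c1ccc([N+](=O)[O-])cc1>>C[c:3]1[n:7][n:8][n:2][n:1]1-c1ccc([N+](=O)[O-])cc1`. The step drawn here, read from left to right, is an azide-tetrazole ring closure. The chain reaches back toward the nitrogen on the other side of C3, and N1-N2 is the one bond that forms. The product as drawn holds a five-membered ring of one carbon and four nitrogen atoms, with the methyl group on the carbon and the nitrophenyl group on a ring nitrogen. The saddle point and the minima on both sides of it were optimised at B3LYP-D3(BJ)/def2-SVP, and every other level here is a single point on those geometries. How high is the barrier to this closure, what is the reaction energy, and how far do both numbers differ from level to level? Energies are given in electronic energy at B3LYP-D3(BJ)/def2-SVP in the gas phase, unless something else is named, and a barrier is counted from the minimum at the reactant end of the path. On that basis the closure has a barrier of 15.2 kcal/mol in electronic energy above the minimum at the reactant end of the path at B3LYP-D3(BJ)/def2-SVP in the gas phase. The two ends of the path are separated by a reaction energy in electronic energy between the minima at the two ends of the path at B3LYP-D3(BJ)/def2-SVP in the gas phase that comes to -8.9 kcal/mol.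

The first single point keeps the same functional under another basis set. Here the calculation arrives at a barrier of 13.1 kcal/mol in electronic energy above the minimum at the reactant end of the path at B3LYP-D3(BJ)/6-31G(d)//B3LYP-D3(BJ)/def2-SVP in the gas phase. In electronic energy in the gas phase, the change from B3LYP-D3(BJ)/def2-SVP to B3LYP-D3(BJ)/6-31G(d)//B3LYP-D3(BJ)/def2-SVP lowers the barrier, counted from the minimum at the reactant end of the path, by 2.1 kcal/mol. The ends of the path then stand apart by a reaction energy in electronic energy between the minima at the two ends of the path at B3LYP-D3(BJ)/6-31G(d)//B3LYP-D3(BJ)/def2-SVP in the gas phase that comes to -12.2 kcal/mol.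

Two further levels share a second functional and differ in basis set. One member of this pair yields a barrier of 17.6 kcal/mol in electronic energy above the minimum at the reactant end of the path at M06-2X/6-311+G(d,p)//B3LYP-D3(BJ)/def2-SVP in the gas phase. In electronic energy in the gas phase, the change from B3LYP-D3(BJ)/def2-SVP to M06-2X/6-311+G(d,p)//B3LYP-D3(BJ)/def2-SVP raises the barrier, counted from the minimum at the reactant end of the path, by 2.4 kcal/mol. For the two ends, it yields a reaction energy in electronic energy between the minima at the two ends of the path at M06-2X/6-311+G(d,p)//B3LYP-D3(BJ)/def2-SVP in the gas phase that comes to -13.1 kcal/mol. The other member of the pair brings a barrier of 18.8 kcal/mol in electronic energy above the minimum at the reactant end of the path at M06-2X/def2-TZVP//B3LYP-D3(BJ)/def2-SVP in the gas phase. In electronic energy in the gas phase, the change from B3LYP-D3(BJ)/def2-SVP to M06-2X/def2-TZVP//B3LYP-D3(BJ)/def2-SVP raises the barrier, counted from the minimum at the reactant end of the path, by 3.6 kcal/mol. Its value for the two ends is a reaction energy in electronic energy between the minima at the two ends of the path at M06-2X/def2-TZVP//B3LYP-D3(BJ)/def2-SVP in the gas phase that comes to -12.3 kcal/mol.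

A third functional remains, on the basis set of the level at which the geometries were optimised. This single point assigns the closure a barrier of 15.8 kcal/mol in electronic energy above the minimum at the reactant end of the path at PBE0-D3(BJ)/def2-SVP//B3LYP-D3(BJ)/def2-SVP in the gas phase. In electronic energy in the gas phase, the change from B3LYP-D3(BJ)/def2-SVP to PBE0-D3(BJ)/def2-SVP//B3LYP-D3(BJ)/def2-SVP moves the barrier, counted from the minimum at the reactant end of the path, by 0.6 kcal/mol, which counts as about the same. Between the two ends of the path it places a reaction energy in electronic energy between the minima at the two ends of the path at PBE0-D3(BJ)/def2-SVP//B3LYP-D3(BJ)/def2-SVP in the gas phase that comes to -13.3 kcal/mol.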